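What does "the barrier" of this step mean, when one saddle point can carry several different numbers?

Start with the drawing: `C1C[N+:3]([O-:4])=[CH:1]C1.C[C:6](C)=[CH:2]CC#N>>C[C:6]1(C)[C@@H:1]2CCC[N:3]2[O:4][C@H:2]1CC#N`. The nitrone `[O-:4][N+:3]1=[CH:1]CCC1` is a five-membered ring. In it C1 carries one hydrogen and a double bond to N3, and N3 carries a positive charge and O4, which bears a negative one. The alkene `C[C:6](C)=[CH:2]CC#N` has two methyl groups on C6 and, on C2, one hydrogen and a cyanomethyl group. C1-C6 and O4-C2 form as new bonds, while C1-N3 and C6-C2 each drop to a single bond.

As drawn, from left to right, this step is a 1,3-dipolar cycloaddition of a nitrone to an alkene.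

The forecaster reasoned that the alkene was unactivated, since the cyano group stood one methylene away from C2. Bonding C1 to C6 would create a quaternary carbon, and that should push the barrier up. The forecaster argued that new sigma bonds made at the cost of pi bonds should make the step strongly downhill, and that the new fused rings and the quaternary carbon should give some of that back.

Now for numbers. The setting, unless another is named: electronic energy, ωB97M-V/def2-TZVP//B3LYP-D3(BJ)/def2-SVP, the gas phase, with a barrier measured from the separated molecules.

For this saddle point the calculation gives a barrier of 13.3 kcal/mol above the separated molecules, in electronic energy at ωB97M-V/def2-TZVP//B3LYP-D3(BJ)/def2-SVP in the gas phase. On the height of the climb, the blind forecast of 20.0 kcal/mol for the barrier in electronic energy above the separated molecules at ωB97M-V/def2-TZVP//B3LYP-D3(BJ)/def2-SVP in the gas phase came out 6.7 kcal/mol too high.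

Next in line is a barrier of 15.0 kcal/mol above the separated molecules, in electronic energy with zero-point energy at ωB97M-V/def2-TZVP//B3LYP-D3(BJ)/def2-SVP in the gas phase. The enthalpy of activation is the enthalpy of the saddle point minus that of the separated molecules, with zero-point and thermal vibrational energy counted in. That quantity comes to a barrier of 14.2 kcal/mol above the separated molecules, in enthalpy at ωB97M-V/def2-TZVP//B3LYP-D3(BJ)/def2-SVP in the gas phase. The harmonic treatment brings a barrier of 29.5 kcal/mol above the separated molecules, in free energy (harmonic, 1 atm) at ωB97M-V/def2-TZVP//B3LYP-D3(BJ)/def2-SVP in the gas phase. Grimme's handling of the low modes brings a barrier of 29.5 kcal/mol above the separated molecules, in free energy (low modes after Grimme, 1 atm) at ωB97M-V/def2-TZVP//B3LYP-D3(BJ)/def2-SVP in the gas phase. The standard state then enters with a barrier of 27.6 kcal/mol above the separated molecules, in free energy (harmonic, 1 M) at ωB97M-V/def2-TZVP//B3LYP-D3(BJ)/def2-SVP in the gas phase. With both changes in place, the figure is a barrier of 27.6 kcal/mol above the separated molecules, in free energy (low modes after Grimme, 1 M) at ωB97M-V/def2-TZVP//B3LYP-D3(BJ)/def2-SVP in the gas phase.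

The same structures can also be rescored. With the saddle point and the minima on both sides kept as optimised at B3LYP-D3(BJ)/def2-SVP, the barrier in electronic energy above the separated molecules in the gas phase comes to 7.9 kcal/mol at B3LYP-D3(BJ)/def2-SVP, 8.4 kcal/mol at B3LYP-D3(BJ)/6-31G(d), 8.9 kcal/mol at M06-2X/6-31G(d), 12.6 kcal/mol at PBE0-D3(BJ)/def2-TZVP and 13.3 kcal/mol at ωB97M-V/def2-TZVP. Going from B3LYP-D3(BJ)/def2-SVP to B3LYP-D3(BJ)/6-31G(d)//B3LYP-D3(BJ)/def2-SVP, in electronic energy in the gas phase, moves the barrier, counted from the separated molecules, by 0.5 kcal/mol: the two values count as about the same. Likewise, going from B3LYP-D3(BJ)/def2-SVP to M06-2X/6-31G(d)//B3LYP-D3(BJ)/def2-SVP, in electronic energy in the gas phase, moves the barrier, counted from the separated molecules, by 1.0 kcal/mol: the two values count as about the same. Staying with these structures, going from B3LYP-D3(BJ)/def2-SVP to PBE0-D3(BJ)/def2-TZVP//B3LYP-D3(BJ)/def2-SVP, in electronic energy in the gas phase, raises the barrier, counted from the separated molecules, by 4.7 kcal/mol.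

The step ends on a reaction energy that comes to -23.0 kcal/mol between the minima at the two ends of the path, in electronic energy at ωB97M-V/def2-TZVP//B3LYP-D3(BJ)/def2-SVP in the gas phase. The optimisation itself gives a reaction energy that comes to -16.4 kcal/mol between the minima at the two ends of the path, in electronic energy at B3LYP-D3(BJ)/def2-SVP in the gas phase. The step also carries a reaction energy that comes to -32.5 kcal/mol between the separate, relaxed molecules of the two sides, in electronic energy at ωB97M-V/def2-TZVP//B3LYP-D3(BJ)/def2-SVP in the gas phase. The blind forecast of -26.0 kcal/mol for the reaction energy in electronic energy between the separate, relaxed molecules of the two sides at ωB97M-V/def2-TZVP//B3LYP-D3(BJ)/def2-SVP in the gas phase came out 6.5 kcal/mol too high.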